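We start at the reactant end of the path, with the ring intact, and write the step on the board: `O=[c:8]1[o:9][c:3](-c2ccc(F)cc2)[n:1][n:6]1C1CC1>>O=[C:8]=[O:9].Fc1ccc([C:3]#[N+:1][N-:6]C2CC2)cc1`.

As drawn, from left to right, this step is a loss of carbon dioxide from a 1,3,4-oxadiazol-2(3H)-one to a nitrile imine.

Let us read the left side atom by atom. The ring has five members: C8, O9, C3, N1 and N6. C8 carries the carbonyl oxygen outside the ring and is bonded to O9 and to N6. C3 is bonded to O9 and to N1, and it carries the fluorophenyl ring. N6 is bonded to N1 and carries the cyclopropyl group. Now the right side. C8 stands in carbon dioxide, doubly bonded to O9 and to the carbonyl oxygen. The remaining atoms form an open chain: C3 is triply bonded to N1, N1 has a positive formal charge and N6 a negative one, and the two aryl and cyclopropyl groups stay on C3 and N6. So two ring bonds must break, C3-O9 and N6-C8. The connections C3-N1, N1-N6 and C8-O9 remain on both sides of the arrow.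

Two things are open for us: the place of the transition state on the path, and the way these two bonds share out their change. We need our conventions on the board. For the energies, unless something else is named, barriers are counted from the minimum at the reactant end of the path and given in electronic energy, in the gas phase, at B3LYP-D3(BJ)/def2-SVP. For the bonds, by bond order is meant the Wiberg bond order in the IAO basis, by charge the IAO charge.

Our eye goes to C3-O9 and N6-C8. In the calculation, at 2% of the stretch of the path in which the bonds change, the electronic energy at B3LYP-D3(BJ)/def2-SVP in the gas phase is 15.0 kcal/mol above the minimum at the reactant end of the path, with C3-O9 at 1.51 Å (bond order 0.95), N6-C8 at 1.38 Å (1.10).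

Where does the transition state lie? The transition state is reached at 55% of the stretch of the path in which the bonds change. The climb to it comes out as a 55.3 kcal/mol barrier above the minimum at the reactant end of the path, in electronic energy at B3LYP-D3(BJ)/def2-SVP in the gas phase. Right beside it stands a 61.2 kcal/mol barrier above the minimum at the reactant end of the path, in electronic energy at ωB97M-V/def2-TZVP//B3LYP-D3(BJ)/def2-SVP in the gas phase.

Is this transition state early or late? Early or late is judged here by the bond orders: on average the two breaking bonds have come 69% of their way at the transition state (early under 40%, late over 60%), which makes it late; the place on the way, in per cent of the stretch, is a second measure.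

Do C3-O9 and N6-C8 change together or one after the other? Along the path N6-C8 lags behind C3-O9.

How far along the stretch does each of the two reach the midpoint of its change? C3-O9 reaches half of its change at 27% of the stretch of the path in which the bonds change, and N6-C8 reaches half of its change at 56% of that stretch.

Past the transition state we turn to C3-O9 and N6-C8 again. At 75% of the stretch of the path in which the bonds change, the electronic energy at B3LYP-D3(BJ)/def2-SVP in the gas phase is 53.3 kcal/mol above the minimum at the reactant end of the path, with C3-O9 at 2.73 Å (bond order 0.03), N6-C8 at 1.92 Å (0.34).

The path goes on beyond the point at 75% of that stretch: the energy there is still 12.0 kcal/mol above the minimum at the product end of the path. The calculation gives a 41.3 kcal/mol reaction energy between the minima at the two ends of the path, in electronic energy at B3LYP-D3(BJ)/def2-SVP in the gas phase.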